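Start with the groups around the reacting atoms in `[H]/N=[C:9](/CN)[C:8](=[O:5])[NH:3]O`. C8 is a carbonyl carbon with O5 as its oxygen. On one side C8 is joined to C9, the imine carbon, which also carries an aminomethyl group. On the other side C8 is joined to N3, a nitrogen that bears one hydrogen and a hydroxyl group. C8 is therefore the single atom that links C9 to N3.

The products are `[O+:5]#[C-:8]` and `[H]/N=[C:9](/CN)[NH:3]O`. To get there, C8 has to leave with O5 as carbon monoxide. C8-C9 breaks and N3-C8 breaks, while N3-C9 forms, so that the nitrogen with its hydroxyl group ends up directly on the imine carbon. The aminomethyl group and the imine nitrogen keep their places on C9 throughout.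

At the saddle point three of the four labelled atoms form a ring, and one of the changing bonds lies outside that ring. The geometry of this saddle point, and of the minima on both sides of it, was optimised at B3LYP-D3(BJ)/def2-SVP in the gas phase; the two remaining levels are single points on those structures.

What does it cost to push a carbonyl carbon out from between its two neighbours in one step? And how does that number read when the energy is taken at another level? A word on conventions comes before any energy: what follows is electronic energy at B3LYP-D3(BJ)/def2-SVP in the gas phase wherever nothing else is named, with each barrier counted from the minimum at the reactant end of the path.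

For the height of the climb, keeping the structures of the saddle point and of the minima on both sides as B3LYP-D3(BJ)/def2-SVP gave them, the barrier in electronic energy above the minimum at the reactant end of the path in the gas phase is 72.7 kcal/mol at B3LYP-D3(BJ)/def2-SVP, 71.3 kcal/mol at M06-2X/def2-TZVP and 70.8 kcal/mol at ωB97M-V/def2-TZVP.

The next question is where the pair of products lies relative to the starting amide. The geometry's own level returns a reaction energy of 12.2 kcal/mol in electronic energy between the minima at the two ends of the path at B3LYP-D3(BJ)/def2-SVP in the gas phase. Next in the series stands a reaction energy of 4.9 kcal/mol in electronic energy between the minima at the two ends of the path at M06-2X/def2-TZVP//B3LYP-D3(BJ)/def2-SVP in the gas phase. The third entry is a reaction energy of 4.7 kcal/mol in electronic energy between the minima at the two ends of the path at ωB97M-V/def2-TZVP//B3LYP-D3(BJ)/def2-SVP in the gas phase.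

That leaves the differences in the barrier, each set against the level of the geometry. In electronic energy in the gas phase, the change from B3LYP-D3(BJ)/def2-SVP to M06-2X/def2-TZVP//B3LYP-D3(BJ)/def2-SVP lowers the barrier, counted from the minimum at the reactant end of the path, by 1.4 kcal/mol. In electronic energy in the gas phase, the change from B3LYP-D3(BJ)/def2-SVP to ωB97M-V/def2-TZVP//B3LYP-D3(BJ)/def2-SVP lowers the barrier, counted from the minimum at the reactant end of the path, by 1.9 kcal/mol.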